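`C[C:1]#[N+:8][O-:7].C[C:9](C(F)(F)F)=[O:2]`

C1-O2 and O7-C9 have to be made in `C[C:1]#[N+:8][O-:7].C[C:9](C(F)(F)F)=[O:2]>>C[C:1]1=[N:8][O:7][C@@:9](C)(C(F)(F)F)[O:2]1`, and the multiple bonds C1-N8 and O2-C9 have to lose one unit of bond order each: what kind of step is this, and how high is its barrier?

The step drawn here, read from left to right, is a 1,3-dipolar cycloaddition of a nitrile oxide to a carbonyl group.

Take the two molecules in turn. The nitrile oxide has a methyl group on C1, a triple bond from C1 to N8, and a single bond from N8 to O7. N8 carries the formal positive charge and O7 the formal negative charge. The second molecule is a ketone. Its carbonyl carbon C9 bears a methyl group and a trifluoromethyl group, and its oxygen O2 is joined to C9 by a double bond.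

The two ends of the nitrile oxide are C1 and O7. C1 bonds to the carbonyl oxygen, so C1-O2 forms, and O7 bonds to the carbonyl carbon, so O7-C9 forms. C1-N8 goes from a triple bond to a double bond, and O2-C9 drops to a single bond. No hydrogen atom moves, and the methyl groups and the trifluoromethyl group keep their bonds to C1 and C9. At the saddle point the reacting atoms form a ring of five atoms.

The product holds a new five-membered ring made of C1, N8, O7, C9 and O2, and both formal charges are gone. C1 now bears its methyl group, a double bond to N8 and a single bond to O2. C9 now bears four different substituents: O2, O7, the methyl group and the trifluoromethyl group.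

Geometries from B3LYP-D3(BJ)/def2-SVP; on them electronic energies in the gas phase, barriers from the separated molecules. From B3LYP-D3(BJ)/def2-SVP to ωB97M-V/def2-TZVP this step's barrier goes from 5.3 kcal/mol to 6.8 kcal/mol: by +1.5 kcal/mol. For that change the class's median is +2.0 kcal/mol over 42 steps computed alike; eight of ten lie between +1.5 kcal/mol and +2.7 kcal/mol; this step lies at the lower edge of that span. Add the class's median to a barrier at B3LYP-D3(BJ)/def2-SVP: in eight of ten or more of these steps the sum lay within 0.7 kcal/mol of the barrier at ωB97M-V/def2-TZVP; on a next step of the class allow for as much. For this step too the sum came within the allowance: 7.3 kcal/mol, 0.5 kcal/mol from its barrier at ωB97M-V/def2-TZVP; taken as it is, the barrier at B3LYP-D3(BJ)/def2-SVP misses that at ωB97M-V/def2-TZVP by 1.5 kcal/mol; this step is one of the 42 steps counted.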